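In the reaction `N[C:4](N)([NH:3][CH3:8])[CH2:1]O>>N[C-:4](N)[NH+:3]=[CH2:8].O[CH3:1]`, the carbon C4 carries four groups: two amino groups, the nitrogen N3 of a methylamino group, and C1, the methylene carbon of a hydroxymethyl group. In this step, as in every member of its class, a carbon-hydrogen bond forms, a carbon-carbon bond breaks, a carbon-hydrogen bond breaks and a carbon-nitrogen single bond becomes a double bond; the members are steps that start from one molecule, all from two public data sets and recomputed here. Of a structure only the changing bonds, and which of them have an atom in common, decide on membership; 10 non-hydrogen atoms is the largest member's size. The reactant `[CH3:8][NH:3][C:4](N)(N)[CH2:1]O` is one neutral open-chain molecule, and C4 is a saturated carbon. N3 bears one hydrogen and links C4 to C8, whose methyl group includes H8 among its three hydrogens. C1 bears two hydrogens and the hydroxyl group. The chain H8, C8, N3, C4, C1 connects the hydrogen that changes partner to the carbon that receives it. Two bonds break: C4-C1 is lost from the carbon bearing the amino groups, and C8-H8 is lost from the methyl group. One bond forms: C1-H8 is new, and C1 bears three hydrogens and the hydroxyl group in the methanol `CO`. In the other product `[CH2:8]=[NH+:3][C-:4](N)N`, N3 carries a formal positive charge and a double bond to C8, a methylene end, and C4 carries a formal negative charge beside its three nitrogen neighbours. B3LYP-D3(BJ)/def2-SVP for energies, geometries and harmonic frequencies alike, an ideal gas at 298.15 K and 1 atm; in this class one molecule passes through the saddle point, and barriers count from the minimum at the reactant end of the path. A free energy of activation holds more than the electronic barrier: the changes in zero-point energy and thermal enthalpy, and the entropy change times minus the temperature. This step's barrier goes from 63.4 kcal/mol in electronic energy to 57.1 kcal/mol in free energy: by -6.3 kcal/mol. A lone molecule gives up neither its translation nor much of its rotation on the way up, so the entropy term stays small: -0.8 kcal/mol. Counted over 69 of the class's steps, the correction has a median of -6.3 kcal/mol; the middle four fifths reach from -7.3 kcal/mol to -4.1 kcal/mol; the step told here lies inside that range. A margin of 2.2 kcal/mol around the electronic barrier less 6.3 kcal/mol took in at least four in five of these steps: keep it for a further step. For this step the median correction gives 57.1 kcal/mol, the computed barrier 57.1 kcal/mol: a gap of 0.0 kcal/mol, inside the margin. B3LYP-D3(BJ)/def2-SVP puts this step's electronic barrier too low: on the same geometries ωB97M-V/def2-TZVP gives 73.2 kcal/mol.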